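In `[H]/[N:6]=[N:9]/N(C)[O:7][C:3](N)=O>>[H]/[N:6]=[N+:9](/N(C)[O-:7])[C:3](N)=O` the carbon C3 carries an amino group and a carbonyl oxygen besides O7, O7 is bonded to a nitrogen that bears a methyl group, and that same nitrogen is the neighbour of N9, whose other partner is N6, a nitrogen with one hydrogen. In this step, as in every member of its class, a carbon-nitrogen bond forms and a carbon-oxygen bond breaks; the members are steps that start from one molecule, all from two public data sets and recomputed here. Of a structure only the changing bonds, and which of them have an atom in common, decide on membership; 10 non-hydrogen atoms is the largest member's size. The reactant is an open chain in which every atom is formally uncharged. Its backbone runs from N6 through N9 and the methyl-bearing nitrogen to O7 and on to C3, with a drawn double bond joining N6 and N9. One nitrogen lies between O7 and N9, and the unit made up of C3, its amino group and its carbonyl oxygen is attached at O7. In this step the C3-O7 bond breaks and the new C3-N9 bond forms, which transfers that unit from O7 to N9. In the product, N9 has three neighbours, namely N6, the methyl-bearing nitrogen and C3, and it bears a formal positive charge. O7 is now a terminal oxygen on the methyl-bearing nitrogen and bears a formal negative charge. The geometries come from B3LYP-D3(BJ)/def2-SVP; the barriers, electronic energies in the gas phase, count from the minimum at the reactant end of the path. -2.0 kcal/mol: by so much this step's barrier moves from M06-2X/def2-TZVP, 49.7 kcal/mol, to ωB97M-V/def2-TZVP, 47.7 kcal/mol. Among the 120 steps of its class computed alike the median move is -2.3 kcal/mol; between -3.1 kcal/mol and -0.2 kcal/mol lie eight of ten: this step lies inside that span. A next step of this class computed alike: its barrier at M06-2X/def2-TZVP plus the class's median, give or take 2.1 kcal/mol, is what to expect at ωB97M-V/def2-TZVP: it held in eight of ten or more of these steps. Left as it stands, this step's 49.7 kcal/mol at M06-2X/def2-TZVP lies 2.0 kcal/mol from its barrier at ωB97M-V/def2-TZVP; with the median added the sum reads 47.4 kcal/mol and misses by 0.3 kcal/mol: within the allowance. This step is one of the 120 steps counted.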